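`N/[CH:7]=[C:8](\O)[CH:6]=O`

The bonds to be made and broken, C6-C7, C8-H6 and C6-H6, carry labels on their carbons in the drawn reaction: `N/[CH:7]=[C:8](\O)[CH:6]=O>>N[C@H:7]1[C:6](=O)[C@H:8]1O`. In this step, as in every member of its class, a carbon-carbon bond forms, a carbon-hydrogen bond forms, a carbon-hydrogen bond breaks and a carbon-carbon double bond becomes a single bond; the members are steps that start from one molecule, all from a public data set and recomputed here. The class takes in which changing bonds share an atom and leaves out all else in a structure; in size the members go up to 9 non-hydrogen atoms.

The reactant is an open chain of three carbons with six non-hydrogen atoms in all. C7 carries the amino group and one hydrogen, and a double bond joins it to C8. C8 carries a hydroxyl group and is singly bonded to C6. The amino and hydroxyl groups are drawn on the same side of that double bond. C6 is an aldehyde carbon, bearing the carbonyl oxygen and H6. C6 and C7 are the two ends of the chain, linked only through C8 in the reactant. C6-H6 breaks and C8-H6 forms in the same step. C6-C7 forms between the two chain ends, and C8-C7 drops to a single bond. The reactant has no tetrahedral stereocentre, while C7 and C8 are drawn with defined configuration in the product. What is new in the product is a three-membered carbon ring, a cyclopropanone: C6 is its ketone carbon, and C8 bears the hydroxyl group and the former H6.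

In this class one molecule passes through the saddle point; level, geometries and harmonic frequencies: B3LYP-D3(BJ)/def2-SVP; an ideal gas, 298.15 K, 1 atm; barriers count from the minimum at the reactant end of the path. To reach a free energy of activation the electronic barrier is corrected for zero-point energy, for thermal enthalpy and, through minus the temperature times its change, for entropy. This step's barrier: 97.3 kcal/mol in electronic energy, 93.6 kcal/mol in free energy; the correction is -3.7 kcal/mol. -3.0 kcal/mol is the median correction over 53 of the class's steps, and -4.1 kcal/mol to -1.1 kcal/mol holds four in five of them; the step told here lies inside that range. With only the electronic barrier of a further step in hand: take off 3.0 kcal/mol, keep 1.9 kcal/mol as margin; at least four of five counted steps lay inside. Here: 94.3 kcal/mol with the median correction, 93.6 kcal/mol by the calculation: 0.7 kcal/mol apart, inside the margin.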